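The drawn structures already mark the ends of each reacting unit. In the azide `CS(=O)(=O)[N:9]=[N+:3]=[N-:7]` the methylsulfonyl group sits on N9, N3 is the central nitrogen, and N7 is the unsubstituted terminal one. In the alkene `C[Se][CH:5]=[CH2:8]` the methylseleno group sits on C5, and C8 is a methylene end. Each molecule offers one substituted end and one unsubstituted end, and a ring can close across them in two ways.

The substituted carbon at substituted nitrogen path joins N9 to C5 and N7 to C8, as drawn in `CS(=O)(=O)[N:9]=[N+:3]=[N-:7].C[Se][CH:5]=[CH2:8]>>C[Se][C@@H:5]1[N:9](S(C)(=O)=O)[N:3]=[N:7][CH2:8]1`, and ends in `C[Se][C@H:5]1[CH2:8][N:7]=[N:3][N:9]1S(C)(=O)=O`. The substituted carbon at terminal nitrogen path joins N9 to C8 and N7 to C5, as drawn in `CS(=O)(=O)[N:9]=[N+:3]=[N-:7].C[Se][CH:5]=[CH2:8]>>C[Se][C@@H:5]1[N:7]=[N:3][N:9](S(C)(=O)=O)[CH2:8]1`, and ends in `C[Se][C@H:5]1[CH2:8][N:9](S(C)(=O)=O)[N:3]=[N:7]1`. Each product holds a ring of five atoms, and the atoms of the two products are the same; what differs is which nitrogen is bonded to C5. On each path C5-C8 drops to a single bond, and N9-N3 drops to a single bond.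

Several questions stay open. How far have the new bonds come at each transition state? Do the two bonds of one path keep pace with each other? And how high is each barrier?

At each saddle point the reacting atoms form a ring of five atoms. For the bond changes that concern us here, bond orders are Wiberg bond orders in the IAO basis, at B3LYP-D3(BJ)/def2-SVP. The pairing of N9 with C5 gives a saddle point with 2.31 Å for N9-C5 and 2.00 Å for N7-C8 at the transition state of the substituted carbon at substituted nitrogen path. In this structure, the two forming bonds have made 35% of their change in bond order on average. The other pairing, N9 with C8, gives a saddle point with 2.11 Å for N9-C8 and 2.18 Å for N7-C5 at the transition state of the substituted carbon at terminal nitrogen path. Here, the two forming bonds have made 35% of their change in bond order on average.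

Energies now enter the discussion, and here the level is ωB97M-V/def2-TZVP//B3LYP-D3(BJ)/def2-SVP in the gas phase, energies are told in electronic energy and a barrier is measured from the separated molecules, save where something else is named. In the calculation, going from the substituted carbon at terminal nitrogen path to the substituted carbon at substituted nitrogen path lowers the barrier in electronic energy above the separated molecules at ωB97M-V/def2-TZVP//B3LYP-D3(BJ)/def2-SVP in the gas phase by 2.6 kcal/mol, from 20.5 kcal/mol to 17.9 kcal/mol. On these barriers, the substituted carbon at substituted nitrogen path is favoured over the substituted carbon at terminal nitrogen path, of the paths computed.

The two products invite the same question of height. Of these, the calculation says that the reaction energy in electronic energy between the separate, relaxed molecules of the two sides at ωB97M-V/def2-TZVP//B3LYP-D3(BJ)/def2-SVP in the gas phase on the substituted carbon at terminal nitrogen path, -29.7 kcal/mol, and that on the substituted carbon at substituted nitrogen path, -29.5 kcal/mol, are about the same.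

What, then, sets the two saddle points apart? One thing to ask is how far the forming bonds have come overall. On that count, the mean share of their change in bond order that the two forming bonds have made at the transition state of the substituted carbon at terminal nitrogen path, 35%, and that at the transition state of the substituted carbon at substituted nitrogen path, 35%, are about the same. A related question is where each saddle point stands along its path, and the transition state is early in both paths.

The balance between the two forming bonds within each structure is a separate matter. Computed for each path, the synchronicity at the transition state of the substituted carbon at substituted nitrogen path, 0.69, is smaller than that at the transition state of the substituted carbon at terminal nitrogen path, 0.97. Which of the two new bonds has come further in each structure? At the transition state of the substituted carbon at substituted nitrogen path, N7-C8 is further along than N9-C5. By contrast, at the transition state of the substituted carbon at terminal nitrogen path, N9-C8 and N7-C5 are about equally far along.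

One further pair of barriers comes from the level used for the geometries, and the reader can set it beside the gap given above. The barrier in electronic energy above the separated molecules at B3LYP-D3(BJ)/def2-SVP in the gas phase on the substituted carbon at substituted nitrogen path, 9.3 kcal/mol, is lower than that on the substituted carbon at terminal nitrogen path, 12.0 kcal/mol.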